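Bonds to make and break in `CN[C:2]1([OH:1])C[CH2:5]1.[NH:3]=[CH2:8]>>CN[C:2](C[CH2:5][CH2:8][NH2:3])=[O:1]`: C8-C5 and N3-H1 form, C5-C2 and O1-H1 break. By its class are meant the steps of two public data sets, computed anew, that share its pattern of bonds formed, broken and changed in order between the same elements.

Now the partners, for my own later reference. One is `CN[C:2]1([OH:1])C[CH2:5]1`, a cyclopropanol whose three ring carbons are C2, C5 and one unlabelled methylene. C2 has no hydrogen: beyond its two ring bonds it carries the hydroxyl oxygen O1, with H1 on that oxygen, and a methylamino nitrogen. C5 is a ring methylene, bonded to C2 and to the unlabelled ring carbon. The other partner is `[CH2:8]=[NH:3]`, methanimine: C8 is a methylene end, double-bonded to N3, and N3 has one hydrogen of its own. Neither molecule carries a formal charge, and the product carries none either.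

Hydrogen part: H1 goes from oxygen to nitrogen, so O1-H1 breaks and N3-H1 forms. Carbon part: C5-C2 breaks, which opens the three-membered ring at that bond, and C8-C5 forms, joining the methylene end of the imine to the ring methylene. In the same step C2-O1 rises to a double bond and C8-N3 drops to a single bond. The methyl group and the nitrogen that carries it are in none of these changes. At the saddle point the reacting atoms form a ring of six atoms: C2, O1, H1, N3, C8 and C5.

The product is the open chain `CN[C:2](=[O:1])C[CH2:5][CH2:8][NH2:3]`. New in it are the amide carbonyl at C2 and the C8-C5 link, and N3 is now a primary amine nitrogen bearing the former H1.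

Geometries from B3LYP-D3(BJ)/def2-SVP; on them electronic energies in the gas phase, barriers from the separated molecules. +0.7 kcal/mol: by so much this step's barrier moves from M06-2X/def2-TZVP, 23.7 kcal/mol, to ωB97M-V/def2-TZVP, 24.4 kcal/mol. That move has a median of +0.6 kcal/mol in its class (130 steps computed alike) and runs from -0.6 kcal/mol to +1.4 kcal/mol in eight of ten: this step lies inside that span. For a next step of this class computed alike: add the class's median to the barrier at M06-2X/def2-TZVP and allow for 1.2 kcal/mol: in eight of ten or more of these steps the sum lay that near the barrier at ωB97M-V/def2-TZVP. For this step too the sum came within the allowance: 24.3 kcal/mol, 0.1 kcal/mol from its barrier at ωB97M-V/def2-TZVP; without the median added the miss is 0.7 kcal/mol; this step is one of the 130 steps counted.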